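`C=C[C:3]#[N+:7][O-:1].C1C[C:2](=[O:5])C1>>C=C[C:3]1=[N:7][O:1][C:2]2(CCC2)[O:5]1` is the vinyl member, and `[CH:3]#[N+:7][O-:1].C1C[C:2](=[O:5])C1>>C1C[C:2]2(C1)[O:1][N:7]=[CH:3][O:5]2` is the hydrogen member. One class holds both reactions shown: taken from left to right as drawn, either one is a 1,3-dipolar cycloaddition of a nitrile oxide to a carbonyl group.

The single change between the two members is one group on C3: a vinyl group in the vinyl member, a hydrogen atom in the hydrogen member. The left-hand side of each reaction holds two molecules. One is the nitrile oxide, a chain of C3, N7 and O1 with a triple bond C3-N7, a positive formal charge on N7 and a negative one on O1. The other is cyclobutanone, whose carbonyl carbon C2 stands in a four-membered ring and carries the double bond to O5. The right-hand side of each reaction holds one molecule, with a new five-membered ring of C3, N7, O1, C2 and O5; C2 is the spiro atom shared with the four-membered ring. Two new bonds stand there that the left-hand side has not: C3-O5 and O1-C2. Gone are one of the three links of C3-N7, a double bond on the right-hand side, and one of the two links of O5-C2, which drops to a single bond; the formal charges on N7 and O1 are gone as well. On both sides the changed group is bonded directly to C3, an atom whose bonds change: at the carbon end of the nitrile oxide on the left-hand side, and in the new ring between N7 and O5 on the right-hand side.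

The same structures, optimised at B3LYP-D3(BJ)/def2-SVP, are used for both kinds of energy, and the harmonic frequencies come from that level; both reaction energies are defined alike: the difference between the separate, relaxed molecules of the two sides, with the left-hand side subtracted; lower means further towards the negative; at 1.0 kcal/mol or less apart, two reaction energies are too close to call; the level B3LYP-D3(BJ)/def2-SVP and the gas phase are common to the four reaction energies; the zero-point-corrected energy of a molecule is its electronic energy together with what its harmonic vibrations hold at absolute zero. For the reaction energy in electronic energy the calculation returns -32.6 kcal/mol for the vinyl member and -30.9 kcal/mol for the hydrogen member; the difference comes to 1.7 kcal/mol, and the lower value belongs to the vinyl member. The vinyl member has a reaction energy of -28.5 kcal/mol in the zero-point-corrected energy, the hydrogen member one of -25.7 kcal/mol; the two differ by 2.8 kcal/mol, with the vinyl member the lower. Run the hydrogen member's reaction forwards and the vinyl member's backwards, on paper: the energy of that exchange is the hydrogen member's reaction energy less the vinyl member's. The vinyl member's reaction energy shifts by +4.1 kcal/mol between electronic energy and the zero-point-corrected energy; the hydrogen member's shifts by +5.2 kcal/mol: the difference goes from +1.7 kcal/mol to +2.8 kcal/mol, a change of 1.1 kcal/mol. From 42 reactions of this class 42 pairs were formed and counted: the median sizes are 4.4 kcal/mol for the shift of a reaction energy and 1.2 kcal/mol for the change of a difference; in eight pairs out of ten the change stays at 1.5 kcal/mol or less; for the 40 pairs that can be ranked in electronic energy, the ranking in the zero-point-corrected energy is the same in 40, reversed in none and too close to call in none; this pair was itself counted for the class. For one more pair from the class, no correction is applied: the difference in electronic energy is taken over in the zero-point-corrected energy, and eight times out of ten that misses by 1.5 kcal/mol or less; the ranking is kept in 40 of 40 ranked pairs; for a single reaction energy the median shift is 4.4 kcal/mol: at least twice a difference's 1.2 kcal/mol; the 1.5 kcal/mol reflects how the differences scatter, not how accurate the harmonic treatment is. This pair's own difference changes by 1.1 kcal/mol between the two settings, within the rule's 1.5 kcal/mol; and the vinyl member keeps the lower reaction energy from electronic energy to the zero-point-corrected energy.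

How often such an estimate holds was counted on some computed cases of the class; for further cases it may hold less often.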